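The bonds to be made and broken are read off the reaction as drawn: `Cl[C:2]1=[C:7](Br)[O:1][C:10](=[O:4])[C:5]1=[O:3]>>[O+:4]#[C-:10].Cl[C:2]([C:7](Br)=[O:1])=[C:5]=[O:3]`. The step drawn here, read from left to right, is a loss of carbon monoxide from a furan-2,3-dione to an alpha-oxoketene. The reactant is a five-membered ring of C2, C7, O1, C10 and C5. C2 bears chlorine, C7 bears bromine, and these two carbons share the ring double bond. O1 is the ring oxygen, C10 carries the exocyclic oxygen O4, and C5 carries the exocyclic oxygen O3. Two bonds break, O1-C10 and C10-C5, and no bond forms between atoms that were apart. C10 leaves with O4 as carbon monoxide, and C10-O4 rises to a triple bond. The open-chain product is a ketene at C5 and an acyl bromide at C7: O1-C7 rises to a double bond, C5-C2 rises to a double bond, and C2-C7 drops to a single bond. The level is B3LYP-D3(BJ)/def2-SVP throughout, and the kind of energy is electronic; the zero of every barrier is the reactant at its lowest located minimum; the geometries are those optimised in the gas phase, and a solvent model enters by single-point energies on them. For this step a barrier of 21.7 kcal/mol in the gas phase stands beside one of 22.6 kcal/mol in a conductor-like polarizable continuum model of toluene, a shift of +0.9 kcal/mol with the change of medium. Across the 368 steps counted in this class, the same change of medium shifts the barrier by +1.7 kcal/mol in the median, and by +0.9 kcal/mol to +2.0 kcal/mol in eight of ten; this step is one of the counted; it lies at the lower edge of that span. Where a further step of this class comes in, the class's rule gives that step's barrier in the conductor-like model of toluene as the one in the gas phase plus 1.7 kcal/mol, in most cases within 0.8 kcal/mol (so far does the span reach from its median); the margin tells how well the one medium's barrier can stand in for the other's, nothing on the continuum model's accuracy. Carried out on this step, the rule gives 21.7 kcal/mol plus 1.7 kcal/mol, that is 23.4 kcal/mol; the calculation in the conductor-like model of toluene gives 22.6 kcal/mol; the gap, 0.8 kcal/mol, lies inside the margin; with nothing added the gap would be 0.9 kcal/mol.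

How often such an estimate holds was counted on some computed cases of the class; for further cases it may hold less often.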